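`c1ccc([C:5]#[N+:7][S-:6])cc1.CN(C)C(=O)[CH:4]=[CH2:2]>>CN(C)C(=O)[C@@H:4]1[S:6][N:7]=[C:5](c2ccccc2)[CH2:2]1`

`c1ccc([C:5]#[N+:7][S-:6])cc1.CC(C)O[CH:4]=[CH2:2]>>CC(C)O[C@H:4]1[S:6][N:7]=[C:5](c2ccccc2)[CH2:2]1`

One class holds both reactions shown: taken from left to right as drawn, either one is a 1,3-dipolar cycloaddition of a nitrile sulfide to an alkene.

Both members share one left-hand partner, the nitrile sulfide `[S-:6][N+:7]#[C:5]c1ccccc1`, a chain of S6, N7 and C5 with a phenyl ring on C5, a positive formal charge on N7 and a negative one on S6. The other partner in each is an alkene whose double bond joins the methylene end C2 to C4, the carbon that bears one hydrogen and the substituent: `[CH2:2]=[CH:4]C(=O)N(C)C` in the dimethylcarbamoyl member and `[CH2:2]=[CH:4]OC(C)C` in the isopropoxy member. The right-hand side of each reaction is a single neutral molecule with a five-membered ring that holds one sulfur, one nitrogen and three carbons. The ring runs from C4 through S6, N7, C5 and C2 back to C4. Two bonds form, C5-C2 and S6-C4, and no bond is gone outright. C2-C4 drops to a single bond. C5-N7 is drawn triple on the left-hand side and double on the right-hand side. The one group that is changed is the substituent on C4: a dimethylcarbamoyl group, attached through its carbonyl carbon, in the dimethylcarbamoyl member, and an isopropoxy group, attached through its oxygen, in the isopropoxy member. On the left-hand side this group sits on C4, an atom of the alkene double bond; on the right-hand side it sits on C4 as a ring carbon bonded to S6 and C2.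

Lower means more negative or less positive, and a lower member is named only where the two differ by more than 1.0 kcal/mol; at neither level is a structure relaxed again: reactants and products stand as optimised at B3LYP-D3(BJ)/def2-SVP; gas phase and electronic energy are common to the four reaction energies; right-hand side less left-hand side, taken between the separate, relaxed molecules of the two sides: that is either member's reaction energy.

At M06-2X/def2-TZVP the dimethylcarbamoyl member shows a reaction energy of -47.8 kcal/mol, the isopropoxy member one of -44.3 kcal/mol; the dimethylcarbamoyl member's reaction energy is the lower of the two, by 3.5 kcal/mol.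

The dimethylcarbamoyl member's reaction energy at ωB97M-V/def2-TZVP amounts to -53.7 kcal/mol, the isopropoxy member's to -50.9 kcal/mol, so that the dimethylcarbamoyl member lies 2.8 kcal/mol lower.

On paper, the isopropoxy member's reaction forwards and the dimethylcarbamoyl member's backwards add up to an exchange, whose energy is the isopropoxy member's reaction energy less the dimethylcarbamoyl member's.

Putting ωB97M-V/def2-TZVP in place of M06-2X/def2-TZVP shifts the dimethylcarbamoyl member's reaction energy by -5.9 kcal/mol and the isopropoxy member's by -6.6 kcal/mol: the difference goes from +3.5 kcal/mol to +2.8 kcal/mol, a change of 0.7 kcal/mol.

Within the class (1,143 counted pairs from 638 reactions), this change of level shifts a reaction energy by 6.0 kcal/mol and the difference within a pair by 0.4 kcal/mol, median sizes; in eight pairs out of ten the difference changes by at most 0.8 kcal/mol; a lower member is named at M06-2X/def2-TZVP in 896 pairs; at ωB97M-V/def2-TZVP that member stays lower in 829, gives way in none, and the call is too close in 67; the pairs counted for the class include this pair.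

If a further pair from the class is to be judged, estimate the difference at ωB97M-V/def2-TZVP by the one at M06-2X/def2-TZVP; eight times out of ten the two lie within 0.8 kcal/mol; in 829 of the 896 ranked pairs the lower member stays the same; one reaction energy alone shifts by 6.0 kcal/mol in the median, at least double the 0.4 kcal/mol of a difference; agreement between the two settings is counted; the accuracy of either level is a separate matter.

In this pair the difference changes by 0.7 kcal/mol, within the rule's 0.8 kcal/mol; and the dimethylcarbamoyl member keeps the lower reaction energy from M06-2X/def2-TZVP to ωB97M-V/def2-TZVP.

How often such an estimate holds was counted on some computed cases of the class; for further cases it may hold less often.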